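What actually stands on the reacting atoms? In `N[CH:4]=[O:9]`, C4 carries an amino group, a hydrogen and the doubly bound O9. In `C=[CH:2][NH:6]O`, C2 carries a methylene end through its double bond and is bound to N6, and N6 carries a hydroxy group. The product `C=[CH:2][O:9][C@@H:4](N)[NH:6]O` tells what has to happen: N6 leaves C2 and ends up on C4, while O9 ends up on C2. Spelled out, N6-C2 breaks, N6-C4 forms, C2-O9 forms and C4-O9 drops to a single bond. Two bonds form and one breaks in the same step, and the amino group, the hydroxy group and the methylene end stay where they are.

A barrier means nothing until a saddle point has been located. This one was optimised at B3LYP-D3(BJ)/def2-SVP, as were the minima on both sides, and at the saddle point the reacting atoms form a ring of four atoms. Every other level is a single point on those geometries. What has to be known now? How much of the barrier hangs on the dispersion term? What does going to M06-2X/def2-TZVP do to it? And how high is the barrier at each level?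

One convention comes first: the level is B3LYP-D3(BJ)/def2-SVP in the gas phase and the energies are given in electronic energy, unless something else is named; a barrier is counted from the separated molecules. Take the dispersion term. At B3LYP-D3(BJ)/def2-SVP, in electronic energy, the D3(BJ) dispersion term lowers the barrier, counted from the separated molecules, by 4.6 kcal/mol. Now the move to the other level, with its own functional and basis set. Set against B3LYP-D3(BJ)/def2-SVP, M06-2X/def2-TZVP//B3LYP-D3(BJ)/def2-SVP moves the barrier, counted from the separated molecules, by 0.3 kcal/mol, which counts as about the same, both in electronic energy in the gas phase. Those are differences, and the barriers themselves are still missing. How high is the saddle point, level by level? With the saddle point and the minima on both sides kept as optimised at B3LYP-D3(BJ)/def2-SVP, the barrier in electronic energy above the separated molecules in the gas phase comes to 53.7 kcal/mol at B3LYP-D3(BJ)/def2-SVP, 58.3 kcal/mol at B3LYP/def2-SVP and 54.0 kcal/mol at M06-2X/def2-TZVP.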